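Which groups sit on the reacting atoms of `C1COC(/[C:7](=[O+:4]/[O-:8])[CH:6]2OCCO2)O1>>C1COC([C:7]([O:4][OH:8])=[C:6]2OCCO2)O1`?

As drawn, from left to right, this step is a 1,4-shift of a hydrogen from the syn alkyl group of a carbonyl oxide to its end oxygen.

C7 is the carbon of the carbonyl oxide. It bears O4 by a double bond, and O4, formally positive, bears O8, formally negative. C7 also carries two dioxolane rings, each joined through the ring carbon that stands between the two ring oxygens. One of these ring carbons is C6, which bears H6.

Which bonds change between the named atoms? H6 passes from C6 to O8: H6-C6 breaks and H6-O8 forms. C6-C7 rises to a double bond, and C7-O4 drops to a single bond.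

What is new in the product? A hydroperoxide group stands on C7, with O8 at its end bearing H6, and the formal charges are gone. C6 bears no hydrogen and forms the ring end of the new carbon-carbon double bond, with its two ring oxygens beside it.

Geometries from B3LYP-D3(BJ)/def2-SVP; on them electronic energies in the gas phase, barriers from the reactant at its lowest located minimum.

At B3LYP/def2-SVP this step's barrier is 22.4 kcal/mol, at B3LYP-D3(BJ)/def2-SVP 22.7 kcal/mol: a move by +0.3 kcal/mol.

The 52 steps of its class computed alike show +0.2 kcal/mol in the median for that change, eight of ten between -0.6 kcal/mol and +1.9 kcal/mol: this step lies inside that span.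

The class's median move, +0.2 kcal/mol, is small: what counts on a next step of this class computed alike is the allowance: the barrier at B3LYP/def2-SVP with the median added came within 1.7 kcal/mol of the barrier at B3LYP-D3(BJ)/def2-SVP in eight of ten or more of these steps.

Left as it stands, this step's 22.4 kcal/mol at B3LYP/def2-SVP lies 0.3 kcal/mol from its barrier at B3LYP-D3(BJ)/def2-SVP; adding the median gives 22.6 kcal/mol and leaves 0.1 kcal/mol: within the allowance.

This step is not among the 52 steps counted.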